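Start with what you can read off the drawing, the groups on and next to the reacting atoms: `Fc1cc(F)cc([C:4](c2cc(F)cc(F)c2)=[O+:5][O-:3])c1.[NH3:7]>>Fc1cc(F)cc([C:4](c2cc(F)cc(F)c2)([O:5][OH:3])[NH2:7])c1`.

As drawn, from left to right, this step is an addition of an N-H bond across a carbonyl oxide.

What is the molecule on the left? Its reacting carbon, C4, bears two aryl rings, each of them a six-membered ring. Where do the fluorines stand? Each ring carries two, both meta to the ring carbon that is bonded to C4. The three atoms C4, O5 and O3 form a chain. C4 and O5 are joined by a double bond, O5 carries a formal positive charge, and O3, at the end of the chain, carries a formal negative charge. And the partner? It is ammonia, with N7 as its nitrogen and H7 as the one of its three hydrogens that moves.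

What stands on the right? You see one molecule, an amino hydroperoxide, and it has no formal charge on any atom. Which bonds are new on that side? C4-N7 forms at one end of the chain, and O3-H7 forms at the other end. Which bond is gone? N7-H7 breaks, and N7 keeps its two remaining hydrogens as an amino group on C4. C4-O5 drops to a single bond, and O5 and O3 lose their formal charges. The hydroperoxy group on C4 runs from O5 through O3 to H7.

The two reaction energies told here are taken between the separate, relaxed molecules of the two sides, as the product side's energy less the reactant side's; throughout this class two molecules become one; a single level serves throughout, B3LYP-D3(BJ)/def2-SVP in the gas phase, for geometries and harmonic frequencies too; each species counts as an ideal gas at 1 atm, 298.15 K; what is called the entropy term is minus the temperature times the change of entropy: plus where entropy is lost, minus where it is gained.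

A correction of +14.0 kcal/mol leads from this step's reaction energy of -43.4 kcal/mol in electronic energy to -29.4 kcal/mol in free energy.

By itself the entropy term is +11.4 kcal/mol: of two molecules' translation and rotation only one molecule's is left in the product; zero-point energy and thermal enthalpy make up the other +2.6 kcal/mol of the correction.

Leaving the class aside and counting all 30,148 computed steps in which two molecules become one, none larger than 28 non-hydrogen atoms, +18.1 kcal/mol is the median correction, and from +16.0 kcal/mol to +19.8 kcal/mol lie four in five; where no class is known, the rule by the count of molecules serves: add 18.1 kcal/mol to the electronic reaction energy and keep a margin of 2.1 kcal/mol. The margin is too narrow for some kinds of joining, though, whose correction is only about 15 kcal/mol.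

Narrowed to this class (41 counted steps) the median correction is +15.8 kcal/mol and four in five fall between +13.9 kcal/mol and +17.2 kcal/mol; the step told here stands inside that range.

With the class known, add 15.8 kcal/mol to a further step's electronic reaction energy to get the one in free energy, with a margin of 1.9 kcal/mol, that range's farthest reach from its median, which covers at least four in five of the counted steps; it is the correction's spread that the margin measures: how accurate the reaction energy is at this level is another matter.

Here the rule by the count of molecules yields -25.3 kcal/mol and the calculation -29.4 kcal/mol: a gap of 4.1 kcal/mol, outside that rule's margin of 2.1 kcal/mol.

Worked with the class's median, -43.4 kcal/mol plus 15.8 kcal/mol comes to -27.6 kcal/mol, which lies 1.8 kcal/mol from the computed -29.4 kcal/mol, inside the class's margin of 1.9 kcal/mol; the nearer estimate is the class's.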